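A: In `C#C[C@]1(CO)O[C@@H](n2cnc3c[n:3]cnc32)C[C@@H]1O.C=C[CH2:7][Br:6]>>C#C[C@]1(CO)O[C@@H](n2cnc3c[n+:3]([CH2:7]C=C)cnc32)C[C@@H]1O.[Br-:6]`, C7 carries Br6 and a vinyl group, while N3 is a ring nitrogen of the fused base, with a ring carbon on each side and no substituent.

B: Which bonds have to change?

A: N3-C7 forms and C7-Br6 breaks. The right-hand side shows a ring cation with a positive charge on N3, beside bromide.

In kind, the step is a displacement of halide from an alkyl halide by a pyridine-type ring nitrogen.

B: What would one expect from the structures alone?

A: The forecaster reasoned that two neutral partners giving a cation and an anion would pay for that charge separation within the pair. It judged N3 a weaker nucleophile than a simple pyridine nitrogen, and it reasoned that the second ring nitrogen and the fused ring draw density from it. That should raise the barrier. It expected overlap with the vinyl group to lower the barrier, and it expected bromide to leave readily. The forecaster pictured a late transition state with the carbon-bromine bond stretched and the forming bond longer than in the product.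

B: So what does the saddle point look like?

A: GFN2-xTB gave the Wiberg bond orders and the charges. The optimised structure has 1.88 Å for N3-C7 and 2.63 Å for C7-Br6 at the saddle point, with an angle N3-C7-Br6 of 166° at the saddle. Its two changing bonds carry a bond order of 0.45 for N3-C7 at the saddle and a bond order of 0.34 for C7-Br6.

B: And the two sides of the step?

A: The reactant has a C7-Br6 length of 1.96 Å in the path's first minimum, and the product has N3-C7 at 1.49 Å at the path's product end.

B: How did the geometry compare with the forecast?

A: For the forming bond, the blind forecast of 1.99 Å for N3-C7 at the saddle point lay 0.11 Å too long. The forecast of 2.52 Å for C7-Br6 lay 0.11 Å too short.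

B: Which partner gives electrons?

A: The substrate has given up charge at the saddle point, and the allyl bromide has taken up charge at the transition state.

B: How high is the climb?

A: Barriers count from the two partners' complex, in gas-phase free energy (1 atm, 298 K, low modes treated after Grimme), unless noted. The structures and energies come from OrbMol v2 (a neural network potential). The step faces a 33.6 kcal/mol barrier. The blind guess of 27.0 kcal/mol for the barrier ended up 6.6 kcal/mol too low. The barrier belongs to a single initial conformer. The potential was trained to match ωB97M-V in def2-TZVPD.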